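In `C=C/C=C/[c:2]1o[cH:3][cH:7][cH:1]1` the ring carbon C2 carries the open dienyl chain, and C3, on the other side of the ring oxygen, carries only hydrogen. In `CCC[CH:4]=[O:9]` the carbonyl carbon C4 carries the propyl group and a hydrogen, and O9 is bonded to C4 alone. Drawn in full, the step is `C=C/C=C/[c:2]1o[cH:3][cH:7][cH:1]1.CCC[CH:4]=[O:9]>>C=C/C=C/[C@:2]12O[C@H:3]([CH:7]=[CH:1]1)[C@@H:4](CCC)[O:9]2`.

Two bonds form: C3-C4 closes between the ring carbon and the carbonyl carbon, and C2-O9 closes at the carbon with the chain. In the same step C4-O9 drops to a single bond, C3-C7 and C1-C2 each drop to a single bond, and C7-C1 rises to a double bond. As drawn, from left to right, this step is a hetero-Diels-Alder reaction of a diene with a heterodienophile.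

The saddle point and the minima on both sides were optimised at B3LYP-D3(BJ)/def2-SVP in the gas phase, and every other level discussed here is a single point on those structures. At the saddle point the reacting atoms form a ring of six atoms, and the structure is exo, with the propyl group as the reference. How high is the barrier at each level? What reaction energy does each level give? By how much does each barrier differ from the one at the level of the optimisation?

The setting, unless another is named: electronic energy, B3LYP-D3(BJ)/def2-SVP, the gas phase, with a barrier measured from the separated molecules. For the saddle point itself, the calculation gives a barrier of 25.9 kcal/mol in electronic energy above the separated molecules at B3LYP-D3(BJ)/def2-SVP in the gas phase. The first single point, with the basis set kept, brings a barrier of 33.4 kcal/mol in electronic energy above the separated molecules at B3LYP/def2-SVP//B3LYP-D3(BJ)/def2-SVP in the gas phase. A change of basis set alone brings a barrier of 24.4 kcal/mol in electronic energy above the separated molecules at B3LYP-D3(BJ)/6-31G(d)//B3LYP-D3(BJ)/def2-SVP in the gas phase. The next single point yields a barrier of 27.9 kcal/mol in electronic energy above the separated molecules at M06-2X/6-311+G(d,p)//B3LYP-D3(BJ)/def2-SVP in the gas phase. After it comes a barrier of 24.9 kcal/mol in electronic energy above the separated molecules at PBE0-D3(BJ)/def2-TZVP//B3LYP-D3(BJ)/def2-SVP in the gas phase. The final single point yields a barrier of 28.0 kcal/mol in electronic energy above the separated molecules at ωB97X-D/6-311+G(d,p)//B3LYP-D3(BJ)/def2-SVP in the gas phase.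

Now the reaction energies, in the same order. The level of the optimisation yields a reaction energy that comes to 12.7 kcal/mol in electronic energy between the separate, relaxed molecules of the two sides at B3LYP-D3(BJ)/def2-SVP in the gas phase. The first single point brings a reaction energy that comes to 19.6 kcal/mol in electronic energy between the separate, relaxed molecules of the two sides at B3LYP/def2-SVP//B3LYP-D3(BJ)/def2-SVP in the gas phase. The change of basis set brings a reaction energy that comes to 10.7 kcal/mol in electronic energy between the separate, relaxed molecules of the two sides at B3LYP-D3(BJ)/6-31G(d)//B3LYP-D3(BJ)/def2-SVP in the gas phase. The next single point yields a reaction energy that comes to 7.0 kcal/mol in electronic energy between the separate, relaxed molecules of the two sides at M06-2X/6-311+G(d,p)//B3LYP-D3(BJ)/def2-SVP in the gas phase. After it comes a reaction energy that comes to 7.5 kcal/mol in electronic energy between the separate, relaxed molecules of the two sides at PBE0-D3(BJ)/def2-TZVP//B3LYP-D3(BJ)/def2-SVP in the gas phase. The final single point yields a reaction energy that comes to 8.7 kcal/mol in electronic energy between the separate, relaxed molecules of the two sides at ωB97X-D/6-311+G(d,p)//B3LYP-D3(BJ)/def2-SVP in the gas phase.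

The barriers can also be set against the level of the optimisation, again in the same order. For the single point with the basis set kept, with B3LYP-D3(BJ)/def2-SVP as the reference, B3LYP/def2-SVP//B3LYP-D3(BJ)/def2-SVP gives a barrier, counted from the separated molecules, that is 7.5 kcal/mol higher, in electronic energy in the gas phase. For the change of basis set, with B3LYP-D3(BJ)/def2-SVP as the reference, B3LYP-D3(BJ)/6-31G(d)//B3LYP-D3(BJ)/def2-SVP gives a barrier, counted from the separated molecules, that is 1.5 kcal/mol lower, in electronic energy in the gas phase. Among the remaining single points, with B3LYP-D3(BJ)/def2-SVP as the reference, M06-2X/6-311+G(d,p)//B3LYP-D3(BJ)/def2-SVP gives a barrier, counted from the separated molecules, that is 2.0 kcal/mol higher, in electronic energy in the gas phase. Finally, with B3LYP-D3(BJ)/def2-SVP as the reference, ωB97X-D/6-311+G(d,p)//B3LYP-D3(BJ)/def2-SVP gives a barrier, counted from the separated molecules, that is 2.1 kcal/mol higher, in electronic energy in the gas phase.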